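Which bonds have to be made and broken, between which labelled atoms, in `CC[C:8](C)=[C:9]=O.C1[CH:5]=[CH:3]1>>CC[C@@:8]1(C)[C:9](=O)[C@@H:5]2C[C@H:3]12`? The step drawn here, read from left to right, is a [2+2] cycloaddition of a ketene with an alkene to a cyclobutanone. The bonds to be made are C8-C3 and C9-C5, both new on the product side. No bond breaks outright: C8-C9 drops to a single bond, and C5-C3 drops to a single bond. The left side holds two molecules. The ketene `CC[C:8](C)=[C:9]=O` has C8 as its substituted end, carrying an ethyl group and a methyl group, and C9 as its central carbon. The second molecule, `[CH:3]1=[CH:5]C1`, is cyclopropene, a three-membered ring in which C5 and C3 are the two doubly bonded carbons, each carrying one hydrogen. The right side holds one molecule, `CC[C@@:8]1(C)[C:9](=O)[C@@H:5]2C[C@@H:3]21`. Its four-membered ring runs through C8, C9, C5 and C3, with C9 as the carbonyl carbon, and it shares the C5-C3 edge with a three-membered ring. C8 is now a quaternary carbon. The product is drawn with a defined configuration at C8, C5 and C3. For both reaction energies the reactant side's energy is taken off the product side's: a difference between the separate, relaxed molecules of the two sides; energies, geometries and harmonic frequencies alike come from B3LYP-D3(BJ)/def2-SVP, gas phase; the class is one in which two molecules become one. This step has an electronic reaction energy of -56.0 kcal/mol; with zero-point energy it stands at -51.0 kcal/mol: a correction of +5.0 kcal/mol. Every vibration keeps some energy even at absolute zero, its zero-point energy; where two molecules join, part of their translation and rotation turns into new vibrations, which add to the product side's zero-point energy. Across all classes, over 22,029 computed steps in which two molecules become one (none larger than 28 non-hydrogen atoms), the correction has a median of +4.5 kcal/mol, and four in five lie between +3.4 kcal/mol and +5.6 kcal/mol; for a step whose class is not counted, that gives: electronic reaction energy plus 4.5 kcal/mol, margin 1.1 kcal/mol. That margin comes from the classes counted, most of them cycloadditions, and holds less often outside them. Set apart as this class, 85 counted steps show a median correction of +4.1 kcal/mol, with +3.5 kcal/mol to +5.0 kcal/mol for four in five; this step's own correction lies at the upper end of that range. On a further step of the class the estimate of the reaction energy with zero-point energy is its electronic reaction energy plus 4.1 kcal/mol, give or take 0.9 kcal/mol (how far that range reaches from its median); neither margin says how accurate a reaction energy is at this level: each measures the spread of the correction. For this step the count of molecules alone leads to -51.5 kcal/mol, the calculation to -51.0 kcal/mol: a gap of 0.5 kcal/mol, inside the count's margin of 1.1 kcal/mol. The class's rule, worked likewise: -56.0 kcal/mol plus 4.1 kcal/mol gives -51.9 kcal/mol, 0.9 kcal/mol from the computed -51.0 kcal/mol, inside the class's margin of 0.9 kcal/mol; here the coarser rule comes nearer.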